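A sulfur atom and an oxygen atom stand side by side at the centre of the reactant in `c1cc(C[S:5][O:6][CH2:8][C:1]#[CH:2])ccn1>>c1cc(C[S@@:5]([CH:2]=[C:1]=[CH2:8])=[O:6])ccn1`: S5 carries a methylene group attached to a pyridine ring, and O6 carries the methylene carbon C8. The step drawn here, read from left to right, is a [2,3]-sigmatropic rearrangement of a propargylic sulfenate to an allenyl sulfoxide. The pyridine ring has six ring atoms, one of them nitrogen, and the methylene group on S5 stands on the ring carbon opposite that nitrogen. The bonds of the ring and of this methylene group stay as drawn throughout the step. C8 bears two hydrogens and is joined to C1, the internal carbon of a terminal alkyne. The terminal alkyne carbon, C2, bears one hydrogen. In the reactant, S5 and O6 are joined by a single bond, and S5, O6, C8, C1 and C2 make up a chain of five atoms with S5 and C2 at its two ends. The new bond C2-S5 forms between those ends, and C8-O6 breaks within the chain. The other three bonds of the chain change order: O6-S5 rises to a double bond, C1-C8 rises to a double bond, and C2-C1, a triple bond in the reactant, drops to a double bond. At the saddle point the reacting atoms form a ring of five atoms. The product `c1cc(C[S@@:5]([CH:2]=[C:1]=[CH2:8])=[O:6])ccn1` has an allene unit running through C2, C1 and C8, with C8 as its methylene end. S5 now bears a double-bonded oxygen, O6, together with C2 and the original methylene group, and the product is drawn with one defined configuration at S5. Counted from the reactant at its lowest located minimum: electronic energies, gas phase, geometries from B3LYP-D3(BJ)/def2-SVP throughout. The barrier of this step: 21.7 kcal/mol at B3LYP-D3(BJ)/def2-SVP; 17.2 kcal/mol at B3LYP-D3(BJ)/def2-TZVP; the move, -4.5 kcal/mol. Eight of ten of the 65 steps of its class computed alike show a move between -6.0 kcal/mol and -4.3 kcal/mol, with a median of -5.2 kcal/mol: this step lies inside that span. Add the class's median to a barrier at B3LYP-D3(BJ)/def2-SVP: in eight of ten or more of these steps the sum lay within 0.9 kcal/mol of the barrier at B3LYP-D3(BJ)/def2-TZVP; on a next step of the class allow for as much. For this step the sum is 16.5 kcal/mol and the barrier at B3LYP-D3(BJ)/def2-TZVP 17.2 kcal/mol: 0.7 kcal/mol apart, within the allowance; with nothing added the two barriers lie 4.5 kcal/mol apart; this step is itself among the 65 steps counted.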